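What would somebody think who sees only the two structures? The forecaster pictured a ring of six reacting atoms in which a methyl group moves instead of a hydrogen. To follow that thought, one has to know what the structures themselves demand.

The reactant is `[H]/N=C/C(C)NC(C)(C)O` and the product is `C=C(O)NC(C)C(C)N`. With labels the reaction is `[H]/[N:2]=[CH:5]/C(C)N[C:4](O)([CH3:8])[CH3:3]>>CC(N[C:4](O)=[CH2:8])[CH:5]([NH2:2])[CH3:3]`. C3 is a methyl carbon on C4, the carbon that also bears the hydroxyl group. C5 is the imine carbon and N2 its nitrogen. C4-C3 breaks and C3-C5 forms, which moves the methyl group across. C8-H8 breaks and N2-H8 forms, which moves a hydrogen from the other methyl group to the nitrogen. The six atoms C5, N2, H8, C8, C4 and C3 make up the ring.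

How costly should that be? The forecaster reasoned that a methyl group bridging two carbons would be weakly bound to both. It reasoned that the methyl group must loosen from C4 before it could engage C5, so that this transfer should cost more than a hydrogen shift. The forecaster thought that the breaking of a strong bond between carbon and hydrogen would add to the cost, and it expected a barrier above those of ordinary ene reactions. The forecaster judged the two sides of the reaction to be close in energy, so it expected a central transition state. There the methyl carbon should bridge to C5 at a long distance, and the bond from C8 to H8 should be stretched but not yet broken.

What has to be known now is the geometry of the saddle point. The calculation gives 2.07 Å for C3-C5 and 1.85 Å for N2-H8 and 2.43 Å for C4-C3 and 1.13 Å for C8-H8 at the transition state. For a sense of scale on the bond to hydrogen, the calculation has C8-H8 measuring 1.10 Å at the reactant end of the path. For the new carbon-carbon bond it has C3-C5 measuring 1.53 Å at the product end of the path.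

Lengths alone do not say how far each bond has gone. For that a convention is needed: the charges are IAO charges and the bond orders are of Wiberg's kind, in the IAO basis. On the methyl side, C4-C3 has made 78% of its change in bond order at the transition state, and C3-C5 has made 51% of its change in bond order. On the hydrogen side, C8-H8 has made 15% of its change in bond order, and N2-H8 has made 12% of its change in bond order. Over the whole ring, the four forming and breaking bonds have made 39% of their change in bond order on average. As for the sequence, along the path C8-H8 lags behind C4-C3, and the path runs in one stage.

How high is the saddle point? A convention comes before the answer: unless something else is named, an energy here is an electronic energy at B3LYP-D3(BJ)/def2-SVP in the gas phase, and a barrier is counted from the minimum at the reactant end of the path. The calculation gives a 70.2 kcal/mol barrier in electronic energy above the minimum at the reactant end of the path at B3LYP-D3(BJ)/def2-SVP in the gas phase. Between the two ends it gives a reaction energy of -6.0 kcal/mol in electronic energy between the minima at the two ends of the path at B3LYP-D3(BJ)/def2-SVP in the gas phase. At this level the reaction is more downhill than the forecaster expected when it judged the two sides to be close in energy.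

Now the verdicts, item by item. On the methyl bridge: the blind forecast of 2.20 Å for C3-C5 at the transition state came out 0.13 Å too long, which counts as a hit. On the bond from carbon to hydrogen: the forecast of 1.38 Å for C8-H8 came out 0.25 Å too long. On the place of the saddle point along the path: the blind forecast that the transition state would be central does not hold: the saddle point is early. On the height: the blind forecast of 58.0 kcal/mol for the barrier in electronic energy above the minimum at the reactant end of the path at B3LYP-D3(BJ)/def2-SVP in the gas phase came out 12.2 kcal/mol too low. B3LYP-D3(BJ)/def2-SVP puts this step's barrier too low: on the same geometries ωB97M-V/def2-TZVP gives 78.7 kcal/mol.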